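How far along its path does the saddle point of the step below lie, and where does that place it among the steps of its class?

On the diazo compound `CC(=O)[CH:6]=[N+:2]=[N-:3]`, C6 carries one hydrogen and an acetyl group, and the chain runs on from C6 through N2 to the terminal N3; N2 bears the formal positive charge and N3 the formal negative charge. On the alkene `C/[CH:1]=[CH:9]/C=O`, a double bond joins C1 and C9; C1 carries a methyl group and one hydrogen, and C9 carries a formyl group and one hydrogen. Each end of that double bond therefore bears one group, and the two groups differ. The product as drawn is `CC(=O)[C@@H:6]1[N:2]=[N:3][C@@H:1](C)[C@@H:9]1C=O`.

The step drawn here, read from left to right, is a 1,3-dipolar cycloaddition of a diazo compound to an alkene.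

Setting the two sides of the drawing against each other gives the changes. Two bonds form: C6-C9 joins the carbon bearing the acetyl group to the carbon bearing the formyl group, and N3-C1 joins the terminal nitrogen to the carbon bearing the methyl group. C6-N2 drops to a single bond, and C9-C1 drops to a single bond. N2-N3 is drawn as a double bond on both sides. The formal charges on N2 and N3 are gone in the product, and every atom of both molecules stays in it.

The product is a five-membered ring made of C6, N2, N3, C1 and C9. The acetyl group stays on C6, the formyl group on C9 and the methyl group on C1, which places the three groups on three adjacent ring carbons, with the formyl group on the middle one. Each of these three carbons keeps one hydrogen and is drawn as a stereocentre. At the saddle point the reacting atoms form a ring of five atoms. What remains to be settled is how far C6-C9 and N3-C1 have come at that point.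

A bond's progress is the share made of its change in Wiberg bond order from end to end of the path; the energies, electronic, in the gas phase, at B3LYP-D3(BJ)/def2-SVP, count from the complex of the two partners. The step has a barrier of 20.5 kcal/mol and a reaction energy of -13.4 kcal/mol. At the saddle point C6-C9 measures 2.29 Å (bond order 0.33) and N3-C1 measures 2.02 Å (bond order 0.43). The 657 steps of its class, computed alike, have a median of 34% for how far the two forming bonds have come at the saddle point, and eight of ten lie between 27% and 39%; here it is 39% on the mean: this step lies at the upper edge of that span, within a point of its end. Up to a reaction energy of -23.3 kcal/mol, their median, these steps make up the more downhill half, with saddle points at a median of 32%; the other half at 37%: in this class the bonds have come less far at the saddle points of the more downhill steps; this step is of the less downhill half. Three classes computed alike, in the order of their median reaction energies, each with that median and with the median of how far the bonds have come at its saddle points: 67 steps of the kind an allylboration of an aldehyde: -36.4 kcal/mol, 38%; this step's own class, 657 steps: -23.3 kcal/mol, 34%; 34 steps of the kind a [2+2] cycloreversion of a beta-lactam to an alkene and an isocyanate: +13.8 kcal/mol, 66%. In this step's class the bonds have come within 7 points of the class's median in eight of ten or more of the steps: so much to allow for on a next step of the class; less far the more downhill that next step is. For steps of this kind the more reliable ωB97M-V/def2-TZVP puts the reaction energy about 8 kcal/mol lower than B3LYP-D3(BJ)/def2-SVP does, which would make it about -21 kcal/mol for this step. At ωB97M-V/def2-TZVP the median reaction energy for this step's class would be about -31 kcal/mol in place of -23.3 kcal/mol.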